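`C/[N:5]=[N+:9](\C)[N-:3]C(=O)C(F)(F)F.COC[C:2]#[CH:4]`

Two bonds have to be made, N5-C4 and N3-C2, and the drawing allows nothing less: `C/[N:5]=[N+:9](\C)[N-:3]C(=O)C(F)(F)F.COC[C:2]#[CH:4]>>COC[C:2]1=[CH:4][N:5](C)[N:9](C)[N:3]1C(=O)C(F)(F)F`. The rest of the drawing deserves the same suspicion, so read it atom by atom. N5-N9 drops to a single bond. C4-C2 is drawn triple on the left and double on the right. The step drawn here, read from left to right, is a 1,3-dipolar cycloaddition of an azimine to an alkyne.

Now the three nitrogens of `C/[N:5]=[N+:9](\C)[N-:3]C(=O)C(F)(F)F`, one at a time. N5 carries a methyl group and its double bond to N9. N9 carries a second methyl group and the formal positive charge. N3 carries the formal negative charge and the trifluoroacetyl group, attached through the carbonyl carbon. N9 stands between N5 and N3 and takes no new bond. The other partner, `[CH:4]#[C:2]COC`, has its triple bond between C2 and C4. C2 bears the methoxymethyl group; C4 is the terminal carbon and bears the hydrogen. Check the pairing against the labels: N5 goes to the terminal carbon C4, and N3 goes to C2, the carbon with the methoxymethyl group. In `COC[C:2]1=[CH:4][N:5](C)[N:9](C)[N:3]1C(=O)C(F)(F)F` the ring holds five atoms, C2, C4, N5, N9 and N3. Each methyl group stays on its nitrogen, the trifluoroacetyl group stays on N3, and the methoxymethyl group stays on C2.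

None of that gives a single energy or distance, and for those the calculation has to be asked, on stated terms. The level is B3LYP-D3(BJ)/def2-SVP in the gas phase and the energies are given in electronic energy, unless something else is named; a barrier is counted from the complex of the two partners. Bond orders are Wiberg bond orders in the IAO basis and charges are IAO charges.

Take the atom pairs N5 with C4 and N3 with C2: what do their distances and bond orders read at the opening of the stretch in which the bonds change? At 2% of the stretch of the path in which the bonds change the electronic energy at B3LYP-D3(BJ)/def2-SVP in the gas phase is 5.2 kcal/mol above the complex of the two partners, with N5-C4 at 2.52 Å (bond order 0.07), N3-C2 at 2.64 Å (0.05).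

Where does the transition state lie? The transition state lies at 40% of the stretch of the path in which the bonds change. Judged by how far the bond changes have come, the transition state is early. The path has a single stage.

How high does that transition state stand above the complex? The calculation gives a barrier of 11.6 kcal/mol in electronic energy above the complex of the two partners at B3LYP-D3(BJ)/def2-SVP in the gas phase. Beside it stands a barrier of 15.6 kcal/mol in electronic energy above the complex of the two partners at ωB97M-V/def2-TZVP//B3LYP-D3(BJ)/def2-SVP in the gas phase.

Further along, what lengths and bond orders do N5-C4 and N3-C2 have? At 97% of the stretch of the path in which the bonds change the electronic energy at B3LYP-D3(BJ)/def2-SVP in the gas phase is 31.3 kcal/mol below the complex of the two partners, with N5-C4 at 1.43 Å (bond order 1.08), N3-C2 at 1.55 Å (0.90). The point at 97% of that stretch is not the path's end: its energy stands 21.0 kcal/mol above the minimum at the product end of the path. The step carries a reaction energy in electronic energy between the minima at the two ends of the path at B3LYP-D3(BJ)/def2-SVP in the gas phase that comes to -52.3 kcal/mol.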